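What exactly changes in this molecule, atom by atom, when its ring comes apart?

Let us begin with the drawing, `CCC(=O)c1ccc([CH2:3][c:4]2[n:1][o:5][c:8](=O)[o:2]2)cc1>>CCC(=O)c1ccc([CH2:3][N:1]=[C:4]=[O:2])cc1.O=[C:8]=[O:5]`, and with what sits on the reacting atoms. The step drawn here, read from left to right, is a loss of carbon dioxide from a dioxazolone to an isocyanate (the Lossen type).

On the left stands one molecule, `CCC(=O)c1ccc([CH2:3][c:4]2[n:1][o:5][c:8](=O)[o:2]2)cc1`. Its ring has five members. Going round it, the atoms run C4, N1, O5, C8, O2. C4 carries the methylene carbon C3, and C3 is bonded in turn to a benzene ring, whose opposite position bears a propanoyl group. C8 carries a carbonyl oxygen outside the ring, an atom with no label in the drawing. N1, O5 and O2 carry no substituent: each is bonded only to its neighbours in the ring.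

On the right stand two molecules. One is the isocyanate `CCC(=O)c1ccc([CH2:3][N:1]=[C:4]=[O:2])cc1`, in which C3 is bonded to N1 and C4 is the central carbon of the chain N1, C4, O2. The other is carbon dioxide, `O=[C:8]=[O:5]`, made up of C8, O5 and the unlabelled carbonyl oxygen.

Now the bonds. C3-C4 breaks and C3-N1 forms: the methylene carbon C3 passes from C4 to N1, its partner's neighbour in the ring. N1-O5 breaks and C8-O2 breaks, which opens the ring at two places and parts C8 and O5 from the other ring atoms. C4-O2 rises to a double bond, and O5-C8 rises to a double bond.

The two levels differ in how the energy is computed, not in the structures: the geometries are those of B3LYP-D3(BJ)/def2-SVP; the energies are electronic, in the gas phase; reaction energies are differences between the separate, relaxed molecules of the two sides. The reaction energy of this step is -38.7 kcal/mol at B3LYP-D3(BJ)/def2-SVP, -42.7 kcal/mol at B3LYP-D3(BJ)/def2-TZVP; that is a shift of -4.0 kcal/mol. For this class (256 counted steps), the same change of level shifts the reaction energy by -3.9 kcal/mol in the median, by -4.5 kcal/mol to -3.5 kcal/mol in eight of ten; among those counted, this step lies inside that span. Given a further step of the class, take 3.9 kcal/mol off the value at B3LYP-D3(BJ)/def2-SVP, and the result estimates that step's reaction energy at B3LYP-D3(BJ)/def2-TZVP; 0.6 kcal/mol is the margin, that span's farthest reach from its median; what the margin covers is the shift's spread among the counted steps, not the error of either level. Worked on this step, -38.7 kcal/mol less 3.9 kcal/mol makes -42.6 kcal/mol; the calculation at B3LYP-D3(BJ)/def2-TZVP has -42.7 kcal/mol, a gap of 0.1 kcal/mol, inside the margin.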